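`CC[C:2]#[C:8]CC.C[S:7][OH:4]`

Both alkyne carbons, C2 and C8, carry an ethyl group, and S7 carries a methyl group and O4, with H4 sitting on O4: `CC[C:2]#[C:8]CC.C[S:7][OH:4]>>CC/[CH:2]=[C:8](\CC)[S@@:7](C)=[O:4]`. Reading across the arrow, C2-H4 forms, C8-S7 forms and O4-H4 breaks, while C2-C8, drawn triple on the left, is drawn double on the right, and O4-S7 goes from single to double. As drawn, from left to right, this step is a syn addition of a sulfenic acid to an alkyne over five centres, giving the vinyl sulfoxide.

Anyone deciding whether to set this up has a few questions. How high is the barrier? Does the number move when one kind of energy is swapped for another? And from which starting point is it counted?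

First the ground rules of the count: the level is ωB97M-V/def2-TZVP//B3LYP-D3(BJ)/def2-SVP in the gas phase, the energies are given in electronic energy and a barrier is counted from the separated molecules, unless something else is named. The calculation finds a barrier of 15.6 kcal/mol at ωB97M-V/def2-TZVP//B3LYP-D3(BJ)/def2-SVP in the gas phase, in electronic energy, above the separated molecules for this step. Zero-point energy comes next, and the step shows a barrier of 14.1 kcal/mol at ωB97M-V/def2-TZVP//B3LYP-D3(BJ)/def2-SVP in the gas phase, in electronic energy with zero-point energy, above the separated molecules. Enthalpy is the next rung, with a barrier of 13.4 kcal/mol at ωB97M-V/def2-TZVP//B3LYP-D3(BJ)/def2-SVP in the gas phase, in enthalpy, above the separated molecules. Free energy is what I plan a reaction around, and here the step carries a barrier of 27.5 kcal/mol at ωB97M-V/def2-TZVP//B3LYP-D3(BJ)/def2-SVP in the gas phase, in free energy (harmonic, 1 atm), above the separated molecules. Handling the low modes after Grimme, the count arrives at a barrier of 27.2 kcal/mol at ωB97M-V/def2-TZVP//B3LYP-D3(BJ)/def2-SVP in the gas phase, in free energy (low modes after Grimme, 1 atm), above the separated molecules.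

The standard state says at what fixed concentration each dissolved species is taken when its free energy is quoted. On that footing the harmonic treatment gives a barrier of 25.6 kcal/mol at ωB97M-V/def2-TZVP//B3LYP-D3(BJ)/def2-SVP in the gas phase, in free energy (harmonic, 1 M), above the separated molecules. With the low modes after Grimme on the same footing, the step has a barrier of 25.3 kcal/mol at ωB97M-V/def2-TZVP//B3LYP-D3(BJ)/def2-SVP in the gas phase, in free energy (low modes after Grimme, 1 M), above the separated molecules.

All of these climbs start from the separated molecules. The two partners also form a complex at the reactant end of the path, and that complex is a second zero. How far apart do the two zeros lie? Counted from the complex of the two partners the barrier in electronic energy at B3LYP-D3(BJ)/def2-SVP in the gas phase is 10.5 kcal/mol higher than counted from the separated molecules. One caution: in a basis of this size each partner borrows the other's basis functions once the two are close, which lowers the complex and the transition state by a few kcal/mol against the separated molecules (basis-set superposition). What does the climb from the complex come to on the energies used so far? In the calculation the step has a barrier of 23.0 kcal/mol at ωB97M-V/def2-TZVP//B3LYP-D3(BJ)/def2-SVP in the gas phase, in electronic energy, above the complex of the two partners. Free energy from the same complex gives a barrier of 23.3 kcal/mol at ωB97M-V/def2-TZVP//B3LYP-D3(BJ)/def2-SVP in the gas phase, in free energy (harmonic, 1 M), above the complex of the two partners.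

That leaves the product, `CC/C=C(\CC)[S@@](C)=O`. The step has a -18.1 kcal/mol reaction energy at ωB97M-V/def2-TZVP//B3LYP-D3(BJ)/def2-SVP in the gas phase, in electronic energy, between the minima at the two ends of the path. The step also shows a -10.8 kcal/mol reaction energy at B3LYP-D3(BJ)/def2-SVP in the gas phase, in electronic energy, between the minima at the two ends of the path.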